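The bonds to break in `CO[C:5]1=[C:4](OC)[CH2:7][C:6](=O)[O:8][CH2:2]1>>CO[C:5]([C:4](OC)=[CH2:7])=[CH2:2].O=[C:6]=[O:8]` are C7-C6 and C2-O8: the ring comes apart at both and gives up C6 and O8, with the carbonyl oxygen on C6, as carbon dioxide. No bond has to be made between atoms that start apart. The starting material is a cyclic ester, a six-membered ring with one oxygen in it and one carbon-carbon double bond. Going round from the ring oxygen O8, the next atom is the carbonyl carbon C6, then the methylene C7, then the two alkene carbons C4 and C5, then the methylene C2, which closes back onto O8. C4 and C5 each carry a methoxy group. Those two groups are the ring's only substituents besides the carbonyl oxygen; C7 and C2 bear hydrogens alone. In the carbon dioxide, O8-C6 rises to a double bond. On the carbon side, C7-C4 and C5-C2 each rise to a double bond and C4-C5 drops to a single bond. What is new in the product is an open-chain diene with C7 and C2 as its two methylene ends.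

We have computed 45 reactions of this reaction's class ourselves and counted them into a card (a summary in numbers, counted over reactions of one class); as drawn, each of them is a retro-hetero-Diels-Alder loss of carbon dioxide from a 3,6-dihydro-2-pyranone to a diene; they all start from a 3,6-dihydro-2-pyranone with groups at positions 4 and 5, neither of them an aryl or hetaryl group; their size: 9 to 12 non-hydrogen atoms in all. The level is ωB97M-V/def2-TZVP//B3LYP-D3(BJ)/def2-SVP in the gas phase, the energies are electronic, and a barrier counts from the minimum at the reactant end of the path. Half of the card's barriers lie under 45.3 kcal/mol, half over it; the middle eight tenths reach from 36.4 kcal/mol to 50.5 kcal/mol. On its own members, one left out at a time, the card's estimate errs by 3.3 kcal/mol on the mean and stays within two kcal/mol for 58% of them. Left out in its turn, this reaction is given 45.4 kcal/mol. Computed, this reaction's barrier comes to 35.8 kcal/mol. That lies under the lower end of the span of the card's middle eight tenths. By 9.6 kcal/mol the estimate is too high: a miss larger than the card's mean error, 3.3 kcal/mol. At the saddle point, the card has C7-C6 between 1.69 Å and 1.80 Å in eight of ten reactions and estimates 1.75 Å; calculated: 1.64 Å; the card has C2-O8 between 2.14 Å and 2.22 Å in eight of ten reactions and estimates 2.19 Å; calculated: 2.12 Å.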